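The bonds to make and break, labels as in `O=Cc1ccc(/[N:9]=[CH:5]/[O:3][c:1]2ccccc2)cc1>>O=Cc1ccc([N:9]([CH:5]=[O:3])[c:1]2ccccc2)cc1`: C1-N9 forms and C1-O3 breaks. That is all the traffic at C1. On the left C1 is a benzene ring carbon holding O3; on the right the same ring carbon holds N9. So the phenyl group leaves oxygen and ends up on nitrogen, with its ring intact. Note to self: those two atoms are not neighbours. C5 stands between them, in the chain O3-C5-N9, so the phenyl group crosses one atom, from one end of the chain to the other.

The chain has to adjust. On the left O3 has two neighbours, C1 and C5, and C5-N9 is the double bond. On the right O3 has C5 alone, and N9 has three carbon neighbours: C1, C5 and a carbon of the aldehyde-bearing ring. O3-C5 rises to a double bond and C5-N9 drops to a single bond. The double bond therefore changes place within the chain, and C5, with its one hydrogen, becomes the carbon of a formyl group on N9. Count of changes: one bond forms, one breaks, two change order. The aldehyde group para to N9 stays as drawn, and neither side of the arrow bears a formal charge. What does it cost to carry the phenyl group across?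

No structure was relaxed in a solvent: each number there rests on single points at the gas-phase geometries and is set against the gas phase; energies are electronic, at B3LYP-D3(BJ)/def2-SVP, the barrier counted from the minimum at the reactant end of the path; 0.5 kcal/mol or less counts as about the same. Carrying C1 from O3 to N9 comes, in the calculation, with a barrier of 44.7 kcal/mol in the gas phase. N9 holds the aldehyde-bearing ring on both sides of the arrow. In the conductor-like model acetonitrile lowers the barrier by 1.4 kcal/mol and toluene lowers it by 0.7 kcal/mol. In SMD acetonitrile lowers the barrier by 1.7 kcal/mol and toluene lowers it by 0.9 kcal/mol. The conductor-like model and SMD lie within 0.5 kcal/mol of each other in the barrier, for each solvent. Charges are IAO charges. As drawn, C1 is the phenyl ring carbon bearing O3, O3 is the oxygen linking that ring to C5, C5 is the carbon with the one hydrogen, and N9 is the nitrogen on the aldehyde-bearing ring; at these atoms C1-N9 forms, C1-O3 breaks, O3-C5 rises to a double bond and C5-N9 drops to a single bond. Signs aside, the labelled atoms bear about as much charge at the transition state as at the reactant end of the path. In every 100 steps computed alike whose labelled atoms bear about as much charge, signs aside, at the transition state, acetonitrile in the conductor-like model lowers the barrier in 46, raises it in 18 and leaves it about the same in 36: this step belongs to the 46 with the lower barrier; in SMD acetonitrile lowers this step's barrier.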